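Look at the two molecules as drawn before you think about any energy. The diene `[CH2:1]=[CH:6][C:7](=[CH2:8])Cl` has a chain of four carbons, C1, C6, C7 and C8, and the chlorine sits on the inner carbon C7. The partner `O=C/[CH:5]=[CH:9]/c1ccco1` has one double bond that reacts, C9-C5. What hangs on it? C5 carries the aldehyde group and C9 carries the furyl ring.

Which bonds must change? C1-C9 forms and C8-C5 forms, so a ring of six carbons closes in the product `O=C[C@@H:5]1[CH2:8][C:7](Cl)=[CH:6][CH2:1][C@H:9]1c1ccco1`. C1-C6 drops to a single bond, C7-C8 drops to a single bond and C9-C5 drops to a single bond. C6-C7 rises to a double bond. The reacting atoms form a ring of six atoms at the transition state, and the path treated is the endo one, with the aldehyde's carbonyl group s-cis to the C9-C5 double bond.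

How high would you place the saddle point from the drawings alone? The forecaster reasoned that the aldehyde group should make the double bond a willing partner, but it thought that the furyl ring would push electron density back and blunt this. The forecaster judged the chlorine to be a mild perturbation of the diene. It expected a barrier somewhat above that of a plain acrolein partner. For the reaction energy, the forecaster argued that trading two pi bonds for two sigma bonds should release much energy. It thought that the lost conjugation of the furyl ring and the carbonyl group with the former double bond would trim that release.

Now you need an energy, and with it a convention: the level is ωB97M-V/def2-TZVP//B3LYP-D3(BJ)/def2-SVP in the gas phase and the energies are given in electronic energy, unless something else is named; a barrier is counted from the separated molecules. For this saddle point the calculation finds a 19.0 kcal/mol barrier in electronic energy above the separated molecules at ωB97M-V/def2-TZVP//B3LYP-D3(BJ)/def2-SVP in the gas phase. On the height of the climb, the blind forecast of 21.0 kcal/mol for the barrier in electronic energy above the separated molecules at ωB97M-V/def2-TZVP//B3LYP-D3(BJ)/def2-SVP in the gas phase was 2.0 kcal/mol too high, which counts as a hit. The blind forecast of -33.0 kcal/mol for the reaction energy in electronic energy between the separate, relaxed molecules of the two sides at ωB97M-V/def2-TZVP//B3LYP-D3(BJ)/def2-SVP in the gas phase was 9.3 kcal/mol too high.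

What happens to the number when the geometries stay and the level changes? Side by side: with the saddle point and the minima on both sides kept as optimised at B3LYP-D3(BJ)/def2-SVP, the barrier in electronic energy above the separated molecules in the gas phase comes to 13.3 kcal/mol at B3LYP-D3(BJ)/def2-SVP, 18.0 kcal/mol at B3LYP-D3(BJ)/def2-TZVP, 14.4 kcal/mol at M06-2X/6-31G(d), 19.1 kcal/mol at ωB97X-D/6-311+G(d,p) and 19.0 kcal/mol at ωB97M-V/def2-TZVP. Take each against the geometry's own level. To begin, in electronic energy in the gas phase, the change from B3LYP-D3(BJ)/def2-SVP to B3LYP-D3(BJ)/def2-TZVP//B3LYP-D3(BJ)/def2-SVP raises the barrier, counted from the separated molecules, by 4.8 kcal/mol. Next, in electronic energy in the gas phase, the change from B3LYP-D3(BJ)/def2-SVP to M06-2X/6-31G(d)//B3LYP-D3(BJ)/def2-SVP raises the barrier, counted from the separated molecules, by 1.1 kcal/mol. Then, in electronic energy in the gas phase, the change from B3LYP-D3(BJ)/def2-SVP to ωB97X-D/6-311+G(d,p)//B3LYP-D3(BJ)/def2-SVP raises the barrier, counted from the separated molecules, by 5.9 kcal/mol.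

And a medium around the molecules? With toluene in one model, going from the gas phase to a conductor-like polarizable continuum model of toluene at B3LYP-D3(BJ)/def2-SVP, in electronic energy, moves the barrier, counted from the separated molecules, by 0.7 kcal/mol, which counts as about the same. In the other toluene model, going from the gas phase to the SMD (solvation model based on density) continuum model of toluene at B3LYP-D3(BJ)/def2-SVP, in electronic energy, moves the barrier, counted from the separated molecules, by 1.0 kcal/mol, which counts as about the same. For acetonitrile, going from the gas phase to a conductor-like polarizable continuum model of acetonitrile at B3LYP-D3(BJ)/def2-SVP, in electronic energy, raises the barrier, counted from the separated molecules, by 1.3 kcal/mol.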